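Let us start at the reactant end, where every bond is still as we draw it. On the board we have `[H]/N=[CH:5]/[CH2:6][C:3](C(C)(C)O)=[O:4]`. The imine carbon C5 is joined to the methylene carbon C6, C6 is joined to the carbonyl carbon C3, and C3 carries the oxygen O4 as well as the carbon that bears two methyl groups and a hydroxyl group. At the other end of the path stands `[H]/N=[CH:5]/[O:4][C:3](C(C)(C)O)=[CH2:6]`. Now C5 sits on O4, and C6 is a terminal methylene carbon.

We read the changes off the two drawings. C5-O4 forms. C5-C6 breaks. C3-C6 rises to a double bond, and C3-O4 drops to a single bond. The imine carbon thus moves from one end of the three-atom unit C6, C3, O4 to the other end. The reacting atoms C5, C6, C3 and O4 form a ring of four atoms at the transition state.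

What do we want to know? How high is the barrier for such a shift? Where on the path does the transition state lie? How do the lengths of C5-O4 and C5-C6 stand at the points we look at? Does the path have any stop on the way?

Two conventions go up on the board, and then we walk. For what we say about the bonds, bond orders are Wiberg bond orders in the IAO basis and charges are IAO charges. For the heights, energies are given in electronic energy at B3LYP-D3(BJ)/def2-SVP in the gas phase, unless something else is named, and a barrier is counted from the minimum at the reactant end of the path.

On the question of a stop, the path has a single stage.

Now we follow C5 as it sits between its old partner C6 and its new partner O4, and we look at both distances at once. In the calculation, 49% into the stretch of the path in which the bonds change, the electronic energy at B3LYP-D3(BJ)/def2-SVP in the gas phase stands at 69.4 kcal/mol above the minimum at the reactant end of the path; C5-O4 is 1.78 Å long (bond order 0.44), C5-C6 is 2.00 Å long (0.54).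

Where is the top from here? We find that the transition state lies at 53% of the stretch of the path in which the bonds change, and judged by how far the bond changes have come, the transition state is central.

For the two bonds at C5 we have one marker each. On the side of the new bond, C5-O4 reaches half of its change at 54% of the stretch of the path in which the bonds change. On the side of the old bond, C5-C6 reaches half of its change at 51% of that stretch.

How high is the top? The path's own level yields a barrier of 70.2 kcal/mol in electronic energy above the minimum at the reactant end of the path at B3LYP-D3(BJ)/def2-SVP in the gas phase. A single-point energy on the same geometries gives a barrier of 71.2 kcal/mol in electronic energy above the minimum at the reactant end of the path at ωB97M-V/def2-TZVP//B3LYP-D3(BJ)/def2-SVP in the gas phase.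

We go on past the top and look again at C5, at its distance to O4 and at its distance to C6, on the way to the product end. Computed for that side, 76% into the stretch of the path in which the bonds change, the electronic energy at B3LYP-D3(BJ)/def2-SVP in the gas phase stands at 53.4 kcal/mol above the minimum at the reactant end of the path; C5-O4 is 1.57 Å long (bond order 0.81), C5-C6 is 2.20 Å long (0.14).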